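The structures as drawn, `[O-][N+](c1c([C@H]2C(=C(NC(=S)N2)C)C(=O)OCC)[c:2]c(cc1)OC[CH:1]=[CH2:5])=O>>C1(C(=O)OCC)=C(NC(N[C@H]1c1[c:2]2[C@H:1]([CH2:5])COc2ccc1[N+]([O-])=O)=S)C`, put the unpaired electron on the ring carbon C2. One neighbour of C2 bears the allyloxy group, and the other bears the six-membered ring with the thiocarbonyl and ester groups. The nitro group stands on the next ring carbon beyond that second neighbour. C1 is the internal carbon of the allyl double bond, joined to the methylene next to oxygen, and C5 is its terminal carbon. C1-C2 forms as a new bond, and C5-C1 becomes a single bond. In the product, C5 is a terminal carbon with the unpaired electron. What happens here is a closure of a five-membered ring by an aryl radical onto an allyl group.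

From the structures one would expect a highly reactive radical centre and an alkene held close by the tether. The forecaster expected the main cost to come from turning the allyl chain out of the ring plane and from the ring substituent beside C2. In the forecaster's view these costs should set the barrier. The forecaster expected a strongly exothermic step, and it reasoned that the transition state should be early. The forecaster thought that a very reactive aryl radical would keep the forming bond long, while it expected the tether to pull the geometry somewhat tighter.

The calculated geometry has C1-C2 of length 2.35 Å in the transition state, against C1-C2 at 1.53 Å at the path's product end. The blind guess of 2.27 Å for C1-C2 in the transition structure is 0.08 Å shorter than the calculated value. For the allyl double bond, the calculated structures give C5-C1 at 1.32 Å in the path's first minimum, C5-C1 at 1.34 Å at the transition state and C5-C1 at 1.48 Å at the end of the path.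

The energies come next. Both geometries and energies were computed with the neural network potential OrbMol v2. Barriers count from the starting minimum, in gas-phase electronic energy. The computation shows a barrier of 1.6 kcal/mol. The blind guess of 5.0 kcal/mol for the barrier lies 3.4 kcal/mol over the calculated value. For the step as a whole, the calculation arrives at a reaction energy that comes to -33.7 kcal/mol between the path's two minima. The path started from one initial conformer. The potential imitates ωB97M-V with def2-TZVPD.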